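On seeing the structures, the forecaster reasoned that the link between the two neighbouring carbonyl carbons should be the weak spot of the ring. The step as drawn is `COC(=O)[C:10]1=[C:2](c2ccoc2)[N:7](C)[C:3](=[O:8])[C:6]1=[O:9]>>COC(=O)[C:10](/[C:2](c1ccoc1)=[N:7]/C)=[C:6]=[O:9].[C-:3]#[O+:8]`. As drawn, from left to right, this step is a loss of carbon monoxide from a pyrrole-2,3-dione to an imidoylketene.

Take the reactant atom by atom. The ring holds five atoms: N7, C2, C10, C6 and C3. C3 and C6 are the two carbonyl carbons and are bonded to each other, with O8 on C3 and O9 on C6. N7 carries a methyl group, C2 the furyl group and C10 the ester group. N7-C3 and C3-C6 break, and both sit on C3, so C3 leaves with O8 as carbon monoxide. In what stays behind, N7-C2 rises to a double bond, C10-C2 drops to a single bond and C6-C10 rises to a double bond, while in the leaving unit C3-O8 rises to a triple bond.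

The forecaster reasoned that each carbon of the weak link was short of electrons and that the lone pairs of the two oxygens would repel across it. It expected C3 to swing away from C6 while still bound to N7. The forecaster argued that the lone pair of N7 would keep N7-C3 firm until late, because that pair would spread into the departing carbonyl. It concluded that C3-C6 should be the bond stretched the more at the saddle point, with N7-C3 stretched only a little. For the height of the climb, the forecaster reasoned that two bonds would break with no new bond forming between separate atoms to pay for them. It also expected the new double bonds to be only partly built at the saddle point. The forecaster judged that a step of this kind should need real heating. It concluded that the transition state should sit centrally along the path.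

Now for what the calculation gives, starting with the climb. Energies are given in electronic energy at ωB97X-D/def2-TZVP//B3LYP-D3(BJ)/def2-SVP in the gas phase, unless something else is named, and a barrier is counted from the minimum at the reactant end of the path. The barrier in electronic energy above the minimum at the reactant end of the path in the gas phase, always with the saddle point and the minima on both sides as optimised at B3LYP-D3(BJ)/def2-SVP, comes to 47.0 kcal/mol at B3LYP-D3(BJ)/def2-SVP, 54.5 kcal/mol at PBE0-D3(BJ)/def2-SVP, 43.1 kcal/mol at ωB97M-V/def2-TZVP, 52.7 kcal/mol at ωB97X-D/def2-SVP and 47.0 kcal/mol at ωB97X-D/def2-TZVP. The blind forecast of 33.0 kcal/mol for the barrier in electronic energy above the minimum at the reactant end of the path at ωB97X-D/def2-TZVP//B3LYP-D3(BJ)/def2-SVP in the gas phase came out 14.0 kcal/mol too low. Beside that climb stands a 31.5 kcal/mol reaction energy in electronic energy between the minima at the two ends of the path at ωB97X-D/def2-TZVP//B3LYP-D3(BJ)/def2-SVP in the gas phase. A further check is a continuum placed around the molecule. Going from the gas phase to the SMD (solvation model based on density) continuum model of toluene at B3LYP-D3(BJ)/def2-SVP, in electronic energy, raises the barrier, counted from the reactant at its lowest located minimum, by 4.0 kcal/mol. Going from the gas phase to the SMD (solvation model based on density) continuum model of acetonitrile at B3LYP-D3(BJ)/def2-SVP, in electronic energy, raises the barrier, counted from the reactant at its lowest located minimum, by 5.9 kcal/mol.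

Next come the two bonds on C3, one at a time. The ring starts with N7-C3 at 1.40 Å at the reactant end of the path. The optimised saddle point has N7-C3 at 2.10 Å at the transition state, and the forecast of 1.60 Å for N7-C3 came out 0.50 Å too short. The second bond on C3 starts as C3-C6 at 1.55 Å at the reactant end of the path. In the same saddle point the calculation has C3-C6 at 2.27 Å at the transition state. The forecast of 2.10 Å for C3-C6 came out 0.17 Å too short.

Lengths are one measure, and the electrons give another. By bond order is meant the Wiberg bond order in the IAO basis, by charge the IAO charge, at B3LYP-D3(BJ)/def2-SVP. The two breaking bonds show an N7-C3 bond order of 0.30 at the transition state and a C3-C6 bond order of 0.24. The leaving unit has a C3-O8 bond order of 2.33, and the carbonyl on C6 has a C6-O9 bond order of 2.03. The chain from C6 to N7 has a C6-C10 bond order of 1.43, a C10-C2 bond order of 1.07 and an N7-C2 bond order of 1.69. The path runs in one stage. N7-C3 has made 73% of its change in bond order at the transition state, and C3-C6 has made 73% of its change in bond order. As to the look of the saddle point, the blind forecast that the transition state would be central does not hold: this is a late transition state.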